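The reactant `O[C@H]1C[N:4]2[CH2:5][C@@H]12` is a bicyclic amine. Nitrogen N4 belongs to a ring of three atoms and to a ring of four atoms, the two joined along one bond, and the four-atom ring carries a hydroxyl group. C5 is the methylene carbon of the three-atom ring, bonded directly to N4, and H5 is one of its hydrogens.

What has changed in the product `O[C@H]1C[NH+:4]2[CH-:5][C@@H]12`? The carbon skeleton and both rings are drawn as they were. N4 now holds the former H5 and a formal positive charge, and C5 is left with one hydrogen and a formal negative charge. With labels the step is `O[C@H]1C[N:4]2[C@H]1[CH2:5]2>>O[C@H]1C[NH+:4]2[C@H]1[CH-:5]2`.

Which bonds does that take? N4-H5 forms and C5-H5 breaks. C5 and N4 are neighbours, so the hydrogen moves from one atom to the atom next to it, and the reacting atoms close a ring of three atoms at the saddle point.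

Can anything be said about this saddle point from related reactions, with this one left aside? That calls for a class, and for a statement of what makes it one.

The class is defined by the bonds that form and break (N4-H5 forms, and C5-H5 breaks), by one reactant molecule and by the data set of Grambow, Pattanaik and Green, computed anew at B3LYP-D3(BJ)/def2-SVP; nothing else is shared by rule. The numbers of the class are counted over 52 of the reactions of this class from the data set of Grambow, Pattanaik and Green that we have computed anew, drawn by lot, each with a path of our own that joins its two ends.

How long is the breaking bond where these reactions cross their saddle points? The collection has a median C5-H5 length of 1.39 Å at the transition states of the class, and toward its upper end a 90th-percentile C5-H5 length of 1.60 Å.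

What does that give for the case in hand? For the breaking bond, the class card's estimate of 1.39 Å for C5-H5 at the transition state, made without this reaction, came out 0.02 Å too short. For the forming bond, the class card's estimate of 1.19 Å for N4-H5 at the transition state, made without this reaction, came out 0.03 Å too long.

And the optimised saddle point itself? It has 1.16 Å for N4-H5 and 1.41 Å for C5-H5 at the transition state. Where on the path this lies is said by a word about bond change, and the bond orders are of Wiberg's kind, in the IAO basis, at B3LYP-D3(BJ)/def2-SVP. By that count, the transition state is late.

The geometry is settled; the question now is how high the climb is. One convention comes ahead of the energies: barriers are counted from the minimum at the reactant end of the path; unless something else is named they are given in electronic energy, in the gas phase, at ωB97M-V/def2-TZVP//B3LYP-D3(BJ)/def2-SVP.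

Where does the class lie? Its anchor is a median barrier of the class of 75.6 kcal/mol in electronic energy above the minimum at the reactant end of the path. The spread around it runs from a 10th-percentile barrier of the class of 66.1 kcal/mol to a 90th-percentile barrier of the class of 88.1 kcal/mol. The products of these reactions lie at a median reaction energy of the class of 49.7 kcal/mol in electronic energy.

How good is a median as a forecast of a single barrier? Tested on its own collection, the procedure leaves a mean absolute error of 7.1 kcal/mol for the card's own estimate of the barrier in electronic energy (the median of the other members), each member left out in turn.

What did it say for the bicyclic amine? Here the class card's estimate of 75.7 kcal/mol for the barrier in electronic energy above the minimum at the reactant end of the path at ωB97M-V/def2-TZVP//B3LYP-D3(BJ)/def2-SVP in the gas phase, made without this reaction, came out 10.6 kcal/mol too high.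

What then are this reaction's own energies? The hydrogen shift from C5 to N4 has a 65.1 kcal/mol barrier in electronic energy above the minimum at the reactant end of the path at ωB97M-V/def2-TZVP//B3LYP-D3(BJ)/def2-SVP in the gas phase. From the amine to the charge-separated product, the calculation finds a reaction energy of 46.4 kcal/mol in electronic energy between the minima at the two ends of the path at ωB97M-V/def2-TZVP//B3LYP-D3(BJ)/def2-SVP in the gas phase.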